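As drawn in `C=[C:7]1[O:2][C:4](=O)[C@:6]1(C)c1ccccn1>>C=[C:7]=[O:2].C[C:6](c1ccccn1)=[C:4]=O`, C6 carries a methyl group and a pyridine ring, attached through the ring carbon next to the pyridine nitrogen; C7 carries an exocyclic methylene group by a double bond; and C4 carries a carbonyl oxygen. These three carbons and O2 form the four-membered ring of the reactant. O2 links C7 to C4, while C6 is the stereocentre that joins C4 to C7. The reactant is a single neutral molecule, and the reaction splits it into two neutral molecules. Two ring bonds break, on opposite sides of the ring: C6-C7 breaks and C4-O2 breaks. No bond forms between atoms that were previously unconnected. The two remaining ring bonds each gain a second bond: O2-C7 rises to a double bond, and C6-C4 rises to a double bond. C7 now stands between its methylene carbon and O2 in the parent ketene. C4 now stands between C6 and its carbonyl oxygen in a second ketene, where C6 is a trigonal carbon and the stereocentre is gone.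

As drawn, this reaction is a [2+2] cycloreversion of a 4-alkylidene beta-lactone to two ketenes; a card (a summary in numbers, counted over reactions of one class) of that class is counted over 54 such reactions that we have computed ourselves; these reactions all start from a beta-lactone with no group at position 3 and an exocyclic double bond at position 4 whose outer carbon bears either one group or methyl and a second group, a 4-isopropylidene beta-lactone with one group at position 3, or a 4-methylene beta-lactone with methyl and a second group at position 3. Electronic energies throughout, at ωB97M-V/def2-TZVP//B3LYP-D3(BJ)/def2-SVP in the gas phase; barriers are measured from the minimum at the reactant end of the path. The barriers on the card centre on a median of 49.7 kcal/mol and, for eight of ten, stay between 45.1 kcal/mol and 54.1 kcal/mol. On its own members, one left out at a time, the card's estimate errs by 2.6 kcal/mol on the mean and stays within two kcal/mol for 52% of them. The estimate for this reaction is 49.6 kcal/mol: the median of the members beside it. Computed for this reaction itself, the barrier is 50.2 kcal/mol. Held against the range that eight in ten of the card's barriers fill, this barrier lies inside it. Estimate and calculation lie 0.6 kcal/mol apart, the estimate too low; on the mean the card errs by 2.6 kcal/mol, so this miss is the smaller. At the saddle point, the card has C6-C7 between 1.61 Å and 1.77 Å in eight of ten reactions and estimates 1.65 Å; calculated: 1.75 Å; the card has C4-O2 between 2.32 Å and 2.46 Å in eight of ten reactions and estimates 2.42 Å; calculated: 2.34 Å.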